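The question is how high the barrier of the step `C[C:8](C)=[N+:5]=[N-:7].C[C:2]#[C:6]c1ccoc1>>C[C:8]1(C)[N:5]=[N:7][C:6](c2ccoc2)=[C:2]1C` is, and which of its several numbers answers that.

Two bonds have to be made, C8-C2 and N7-C6. The diazo compound `C[C:8](C)=[N+:5]=[N-:7]` supplies the chain C8, N5, N7, with two methyl groups on C8. The alkyne `C[C:2]#[C:6]c1ccoc1` supplies C2, which bears a methyl group, and C6, which bears the furan ring. C8 bonds to C2 and N7 bonds to C6, so a ring closes through C8, N5, N7, C6 and C2. In the same change, C8-N5 drops to a single bond, and C2-C6 goes from the triple bond of the alkyne to a double bond of the ring. The product `C[C:2]1=[C:6](c2ccoc2)[N:7]=[N:5][C:8]1(C)C` has five atoms in that ring, with both methyl groups of the diazo compound on C8, the third methyl group on C2 and the furan ring on C6. The step drawn here, read from left to right, is a 1,3-dipolar cycloaddition of a diazo compound to an alkyne.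

This step passes through one saddle point, yet its barrier can be quoted in several ways. What does it come to in bare electronic energy? How far does each further term move it? What do the treatment of the low modes and the standard state do?

Unless something else is named, barriers are counted from the separated molecules and given in electronic energy, in the gas phase, at ωB97M-V/def2-TZVP//B3LYP-D3(BJ)/def2-SVP. For this step the calculation arrives at a barrier that comes to 15.4 kcal/mol in electronic energy above the separated molecules at ωB97M-V/def2-TZVP//B3LYP-D3(BJ)/def2-SVP in the gas phase.

The first term to bring in is vibrational. Zero-point energy is the energy of vibration that a molecule retains at absolute zero. Counting it yields a barrier that comes to 16.5 kcal/mol in electronic energy with zero-point energy above the separated molecules at ωB97M-V/def2-TZVP//B3LYP-D3(BJ)/def2-SVP in the gas phase. Going from electronic energy to electronic energy with zero-point energy at B3LYP-D3(BJ)/def2-SVP in the gas phase raises the barrier, counted from the separated molecules, by 1.1 kcal/mol.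

Enthalpy is the next kind of energy, and here the saddle point stands at a barrier that comes to 15.9 kcal/mol in enthalpy above the separated molecules at ωB97M-V/def2-TZVP//B3LYP-D3(BJ)/def2-SVP in the gas phase. Going from electronic energy to enthalpy at B3LYP-D3(BJ)/def2-SVP in the gas phase moves the barrier, counted from the separated molecules, by 0.5 kcal/mol: the two values count as about the same.

Free energy comes next, and with it two choices enter. Start from the harmonic treatment, which leads to a barrier that comes to 29.0 kcal/mol in free energy (harmonic, 1 atm) above the separated molecules at ωB97M-V/def2-TZVP//B3LYP-D3(BJ)/def2-SVP in the gas phase. Going from electronic energy to free energy (harmonic, 1 atm) at B3LYP-D3(BJ)/def2-SVP in the gas phase raises the barrier, counted from the separated molecules, by 13.6 kcal/mol. Now the low modes are treated differently, and the calculation has a barrier that comes to 29.7 kcal/mol in free energy (low modes after Grimme, 1 atm) above the separated molecules at ωB97M-V/def2-TZVP//B3LYP-D3(BJ)/def2-SVP in the gas phase.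

The remaining choice is the standard state. With the harmonic treatment, the step then has a barrier that comes to 27.1 kcal/mol in free energy (harmonic, 1 M) above the separated molecules at ωB97M-V/def2-TZVP//B3LYP-D3(BJ)/def2-SVP in the gas phase. With the low modes after Grimme, it has a barrier that comes to 27.8 kcal/mol in free energy (low modes after Grimme, 1 M) above the separated molecules at ωB97M-V/def2-TZVP//B3LYP-D3(BJ)/def2-SVP in the gas phase. Going from electronic energy to free energy (low modes after Grimme, 1 M) at B3LYP-D3(BJ)/def2-SVP in the gas phase raises the barrier, counted from the separated molecules, by 12.4 kcal/mol.

What remains is where the step leads, from the two partners to the closed ring. The calculation finds a reaction energy of -49.5 kcal/mol in electronic energy between the minima at the two ends of the path at B3LYP-D3(BJ)/def2-SVP in the gas phase. The step has a reaction energy of -55.4 kcal/mol in electronic energy between the minima at the two ends of the path at ωB97M-V/def2-TZVP//B3LYP-D3(BJ)/def2-SVP in the gas phase.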